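The ring of `C[Si](C)(C)[C:8]1=[C:3](C)[CH2:2][S@@:6](=O)[O:9][CH2:5]1` carries a trimethylsilyl group on C8 and a methyl group on C3, and these two carbons share the ring's double bond. C2 is a methylene group between C3 and the sulfur S6, and C5 is a methylene group between C8 and the ring oxygen O9. The sulfur also bears an oxygen outside the ring. Counting round the drawing gives six ring atoms: C8, C3, C2, S6, O9 and C5. The silyl group therefore stands on the carbon next to C5, and the methyl group on the carbon next to C2.

The step as drawn is `C[Si](C)(C)[C:8]1=[C:3](C)[CH2:2][S@@:6](=O)[O:9][CH2:5]1>>C[Si](C)(C)[C:8]([C:3](C)=[CH2:2])=[CH2:5].O=[S:6]=[O:9]`. As drawn, from left to right, this step is a retro-hetero-Diels-Alder loss of sulfur dioxide from a sultine to a diene. Two bonds break, C2-S6 and C5-O9. C2-C3 and C8-C5 each rise to a double bond, O9-S6 rises to a double bond, and C3-C8 drops to a single bond.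

The saddle point and the minima on both sides were optimised at B3LYP-D3(BJ)/def2-SVP. At the saddle point the reacting atoms form a ring of six atoms, endo in shape. Every other level here is a single point on those structures. Anyone wanting this silylated diene from the ring has plain questions. How high is the barrier? What is the reaction energy? How far do these two numbers differ from one level to another?

What follows is electronic energy at B3LYP-D3(BJ)/def2-SVP in the gas phase, with each barrier counted from the reactant at its lowest located minimum, wherever nothing else is named. The loss of sulfur dioxide comes out with a barrier of 16.7 kcal/mol in electronic energy above the reactant at its lowest located minimum at B3LYP-D3(BJ)/def2-SVP in the gas phase. Between the ring and its two fragments the calculation finds a reaction energy of 18.0 kcal/mol in electronic energy between the separate, relaxed molecules of the two sides at B3LYP-D3(BJ)/def2-SVP in the gas phase.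

Take M06-2X/6-31G(d) to begin with. This single point has a barrier of 25.2 kcal/mol in electronic energy above the reactant at its lowest located minimum at M06-2X/6-31G(d)//B3LYP-D3(BJ)/def2-SVP in the gas phase. For the two sides of the step it has a reaction energy of 22.1 kcal/mol in electronic energy between the separate, relaxed molecules of the two sides at M06-2X/6-31G(d)//B3LYP-D3(BJ)/def2-SVP in the gas phase. In electronic energy in the gas phase, the change from B3LYP-D3(BJ)/def2-SVP to M06-2X/6-31G(d)//B3LYP-D3(BJ)/def2-SVP raises the barrier, counted from the reactant at its lowest located minimum, by 8.5 kcal/mol.

The basis set changes with M06-2X/def2-TZVP. The ring now has to pass a barrier of 22.2 kcal/mol in electronic energy above the reactant at its lowest located minimum at M06-2X/def2-TZVP//B3LYP-D3(BJ)/def2-SVP in the gas phase. The fragments stand at a reaction energy of 13.6 kcal/mol in electronic energy between the separate, relaxed molecules of the two sides at M06-2X/def2-TZVP//B3LYP-D3(BJ)/def2-SVP in the gas phase. In electronic energy in the gas phase, the change from B3LYP-D3(BJ)/def2-SVP to M06-2X/def2-TZVP//B3LYP-D3(BJ)/def2-SVP raises the barrier, counted from the reactant at its lowest located minimum, by 5.5 kcal/mol.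

A different functional comes in with PBE0-D3(BJ)/def2-SVP, on the basis set used for the geometries. Here the ring opens over a barrier of 22.4 kcal/mol in electronic energy above the reactant at its lowest located minimum at PBE0-D3(BJ)/def2-SVP//B3LYP-D3(BJ)/def2-SVP in the gas phase. The two sides are separated by a reaction energy of 25.6 kcal/mol in electronic energy between the separate, relaxed molecules of the two sides at PBE0-D3(BJ)/def2-SVP//B3LYP-D3(BJ)/def2-SVP in the gas phase. In electronic energy in the gas phase, the change from B3LYP-D3(BJ)/def2-SVP to PBE0-D3(BJ)/def2-SVP//B3LYP-D3(BJ)/def2-SVP raises the barrier, counted from the reactant at its lowest located minimum, by 5.7 kcal/mol.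

Two more single points remain. The first of them assigns the step a barrier of 22.4 kcal/mol in electronic energy above the reactant at its lowest located minimum at ωB97X-D/6-311+G(d,p)//B3LYP-D3(BJ)/def2-SVP in the gas phase. Its figure for the two sides is a reaction energy of 14.8 kcal/mol in electronic energy between the separate, relaxed molecules of the two sides at ωB97X-D/6-311+G(d,p)//B3LYP-D3(BJ)/def2-SVP in the gas phase. In electronic energy in the gas phase, the change from B3LYP-D3(BJ)/def2-SVP to ωB97X-D/6-311+G(d,p)//B3LYP-D3(BJ)/def2-SVP raises the barrier, counted from the reactant at its lowest located minimum, by 5.7 kcal/mol. The second assigns the step a barrier of 21.2 kcal/mol in electronic energy above the reactant at its lowest located minimum at ωB97X-D/def2-TZVP//B3LYP-D3(BJ)/def2-SVP in the gas phase. Its figure for the two sides is a reaction energy of 8.9 kcal/mol in electronic energy between the separate, relaxed molecules of the two sides at ωB97X-D/def2-TZVP//B3LYP-D3(BJ)/def2-SVP in the gas phase. In electronic energy in the gas phase, the change from B3LYP-D3(BJ)/def2-SVP to ωB97X-D/def2-TZVP//B3LYP-D3(BJ)/def2-SVP raises the barrier, counted from the reactant at its lowest located minimum, by 4.5 kcal/mol.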